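In `C=[C:5](/[C:7](N)=[CH:4]\[NH2:9])[CH2:2]O>>O[CH3:2].[H]/[N:9]=[CH:4]/[C:7](N)=[C:5]=C`, C2-H9 has to be made and N9-H9 and C2-C5 have to be broken: what is the barrier of this step in two kinds of calculation on one set of geometries, and what does that say for a next step of its class? A carbon-hydrogen bond forms, a carbon-carbon bond breaks, a hydrogen-nitrogen bond breaks, a carbon-carbon single bond becomes a double bond, a carbon-nitrogen single bond becomes a double bond and a carbon-carbon double bond becomes a single bond: this step and the other members of its class, steps that start from one molecule, taken from a public data set and computed anew, share this pattern of bonds. The sorting looks at the changing bonds and at which of them share an atom, at nothing beyond in the molecule; the members hold up to 9 non-hydrogen atoms. The reactant is an open-chain diene whose four carbons run from a terminal methylene through C5 and C7 to C4. C5 carries that methylene by a double bond and also the hydroxymethyl carbon C2, which bears the hydroxyl oxygen and two hydrogens. C7 carries an amino group. C4 bears one hydrogen and the amino nitrogen N9, and N9 holds two hydrogens, one of them H9. H9 passes from N9 to C2, and C2-C5 breaks in the same step. At the saddle point the reacting atoms H9, C2, C5, C7, C4 and N9 form a ring of six atoms. N9-C4 rises to a double bond, C7-C4 drops to a single bond and C7-C5 rises to a double bond. The products are `[CH3:2]O`, methanol, in which C2 bears the former H9 where C5 stood, and `[H]/[N:9]=[CH:4]/[C:7](N)=[C:5]=C`, whose new features are an imine at N9, which keeps one hydrogen, and C5 with double bonds on both sides. Barriers from the minimum at the reactant end of the path, in electronic energy, in the gas phase, on geometries optimised at B3LYP-D3(BJ)/def2-SVP. -1.0 kcal/mol: by so much this step's barrier moves from B3LYP/def2-SVP, 77.2 kcal/mol, to B3LYP-D3(BJ)/def2-SVP, 76.2 kcal/mol. Of its class 30 steps are computed alike: for them that move has a median of -0.5 kcal/mol, and eight of ten lie between -1.4 kcal/mol and 0.0 kcal/mol: this step lies inside that span. The class's median move is small, -0.5 kcal/mol, so it is the allowance that counts; take the barrier at B3LYP/def2-SVP of a next step computed alike and add the median of its class; the barrier at B3LYP-D3(BJ)/def2-SVP should lie within 0.9 kcal/mol of that: in the class itself that held for eight of ten or more of the steps. If nothing is added, this step's barrier at B3LYP/def2-SVP is 1.0 kcal/mol off the one at B3LYP-D3(BJ)/def2-SVP; adding the median gives 76.7 kcal/mol and leaves 0.5 kcal/mol: within the allowance. The 30 steps counted include this step.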